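The bonds to make and break can be read off `C/[CH:4]=[CH:7]/[CH-:2][N+:5]#[C:9]c1cccc(C#N)c1>>C[C@@H:4]1[CH:7]=[CH:2][N:5]=[C:9]1c1cccc(C#N)c1`: C9-C4 forms, and none breaks. As drawn, from left to right, this step is a 1,5-electrocyclisation of a C-vinyl nitrile ylide.

What else differs between the two drawings? C7-C4 drops to a single bond, N5-C9 drops from a triple to a double bond and C2-C7 rises to a double bond. C2-N5 is drawn single on both sides. The product is a five-membered ring holding one nitrogen.

Which groups stand on the reacting atoms? C4 carries the methyl group, and C9 carries the benzene ring with its cyano group meta to the point of attachment. C2 bears the formal negative charge and N5 the formal positive charge.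

How long is the new bond at the saddle point? The optimised structure has a single imaginary frequency of 281i cm-1 and C9-C4 at 2.44 Å at the transition state, against C9-C4 at 1.52 Å at the product end of the path.

By bond order is meant the Wiberg bond order in the IAO basis, by charge the IAO charge, at B3LYP-D3(BJ)/def2-SVP. How far has the new bond come at the saddle point? C9-C4 has made 25% of its change in bond order at the transition state, and the saddle point is early. The bond itself shows C9-C4 with a bond order of 0.31 at the transition state. Along the chain, the same structure has C7-C4 with a bond order of 1.54, C2-C7 with a bond order of 1.34 and C2-N5 with a bond order of 1.41. Does the path divide into separate phases? Along the path the bonds change in one stage.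

Does charge move at the two ends of the new bond? The path starts with -0.06 e on C9 at the reactant end of the path and reaches 0.00 e on C9 at the transition state. The other end starts with -0.12 e on C4 at the reactant end of the path and reaches -0.13 e on C4 at the transition state.

How high is the climb to this saddle point? Unless something else is named, an energy here is an electronic energy at ωB97M-V/def2-TZVP on geometries from B3LYP-D3(BJ)/def2-SVP in the gas phase and a barrier is counted from the reactant at its lowest located minimum. The calculation gives a 9.5 kcal/mol barrier at ωB97M-V/def2-TZVP//B3LYP-D3(BJ)/def2-SVP in the gas phase, in electronic energy, above the reactant at its lowest located minimum.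

Where does the step end? Computed, it ends with a reaction energy of -48.9 kcal/mol at ωB97M-V/def2-TZVP//B3LYP-D3(BJ)/def2-SVP in the gas phase, in electronic energy, between the reactant and the product, each at its lowest located minimum.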